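The reactant `CCC[C:6]1([S@:3](C)=[O:7])CCC[CH2:9]1` is built on a five-membered carbocycle. One ring carbon, C6, carries a propyl chain and a methylsulfinyl group, bound through sulfur S3, which also bears a methyl group and oxygen O7. Next to C6 in the ring stands the methylene carbon C9, and one of its two hydrogens is named H9. The step as drawn is `CCC[C:6]1([S@:3](C)=[O:7])CCC[CH2:9]1>>CCC[C:6]1=[CH:9]CCC1.C[S:3][OH:7]`. The step drawn here, read from left to right, is a sulfoxide syn elimination. Reading the two sides against each other, H9-C9 breaks, C6-S3 breaks, H9-O7 forms, S3-O7 drops to a single bond, and C9-C6 rises to a double bond. The alkene keeps the propyl chain on C6, and the second product, `C[S:3][OH:7]`, holds S3 with its methyl group, O7 and H9.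

Three questions are open. How high is the saddle point between these structures? How far apart in energy are the two sides? How much do these two numbers differ from level to level?

The saddle point and the minima on both sides were optimised at B3LYP-D3(BJ)/def2-SVP in the gas phase, and every other level here is a single point on those structures. Energies are given in electronic energy at B3LYP-D3(BJ)/def2-SVP in the gas phase and a barrier is counted from the reactant at its lowest located minimum, unless something else is named. On this footing the step has a barrier of 20.9 kcal/mol in electronic energy above the reactant at its lowest located minimum at B3LYP-D3(BJ)/def2-SVP in the gas phase. Between its two sides stands a reaction energy that comes to 9.6 kcal/mol in electronic energy between the separate, relaxed molecules of the two sides at B3LYP-D3(BJ)/def2-SVP in the gas phase.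

The first single point changes the basis set alone, and it yields a barrier of 24.0 kcal/mol in electronic energy above the reactant at its lowest located minimum at B3LYP-D3(BJ)/6-31G(d)//B3LYP-D3(BJ)/def2-SVP in the gas phase. For the two sides it yields a reaction energy that comes to 12.8 kcal/mol in electronic energy between the separate, relaxed molecules of the two sides at B3LYP-D3(BJ)/6-31G(d)//B3LYP-D3(BJ)/def2-SVP in the gas phase. With B3LYP-D3(BJ)/def2-SVP as the reference, B3LYP-D3(BJ)/6-31G(d)//B3LYP-D3(BJ)/def2-SVP gives a barrier, counted from the reactant at its lowest located minimum, that is 3.1 kcal/mol higher, in electronic energy in the gas phase.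

The next single point assigns the step a barrier of 28.0 kcal/mol in electronic energy above the reactant at its lowest located minimum at M06-2X/6-311+G(d,p)//B3LYP-D3(BJ)/def2-SVP in the gas phase. Its figure for the two sides is a reaction energy that comes to 7.4 kcal/mol in electronic energy between the separate, relaxed molecules of the two sides at M06-2X/6-311+G(d,p)//B3LYP-D3(BJ)/def2-SVP in the gas phase. With B3LYP-D3(BJ)/def2-SVP as the reference, M06-2X/6-311+G(d,p)//B3LYP-D3(BJ)/def2-SVP gives a barrier, counted from the reactant at its lowest located minimum, that is 7.1 kcal/mol higher, in electronic energy in the gas phase. A further single point keeps that functional, changes the basis set and assigns the step a barrier of 32.4 kcal/mol in electronic energy above the reactant at its lowest located minimum at M06-2X/def2-TZVP//B3LYP-D3(BJ)/def2-SVP in the gas phase. Its figure for the two sides is a reaction energy that comes to 13.3 kcal/mol in electronic energy between the separate, relaxed molecules of the two sides at M06-2X/def2-TZVP//B3LYP-D3(BJ)/def2-SVP in the gas phase. With B3LYP-D3(BJ)/def2-SVP as the reference, M06-2X/def2-TZVP//B3LYP-D3(BJ)/def2-SVP gives a barrier, counted from the reactant at its lowest located minimum, that is 11.5 kcal/mol higher, in electronic energy in the gas phase.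

The last single point gives the step a barrier of 27.9 kcal/mol in electronic energy above the reactant at its lowest located minimum at ωB97X-D/6-311+G(d,p)//B3LYP-D3(BJ)/def2-SVP in the gas phase. The two sides are separated by a reaction energy that comes to 8.6 kcal/mol in electronic energy between the separate, relaxed molecules of the two sides at ωB97X-D/6-311+G(d,p)//B3LYP-D3(BJ)/def2-SVP in the gas phase. With B3LYP-D3(BJ)/def2-SVP as the reference, ωB97X-D/6-311+G(d,p)//B3LYP-D3(BJ)/def2-SVP gives a barrier, counted from the reactant at its lowest located minimum, that is 7.0 kcal/mol higher, in electronic energy in the gas phase.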